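We start with what sits on the reacting atoms in `Fc1ccc([N:7]=[N+:2]=[N-:1])cc1.CC(=O)N[C:9](C)=[CH2:6]>>CC(=O)N[C@@:9]1(C)[N:1]=[N:2][N:7](c2ccc(F)cc2)[CH2:6]1`. N7 carries a para-fluorophenyl ring, and the chain runs on through N2 to the terminal N1. On the alkene, C9 bears a methyl group and the acetamido nitrogen, while C6 is a bare methylene end.

As drawn, from left to right, this step is a 1,3-dipolar cycloaddition of an azide to an alkene.

Reading the product off the board, N7-C6 and N1-C9 form, C6-C9 drops to a single bond, and N7-N2 drops to a single bond. The product holds a five-membered ring of three nitrogens and two carbons.

What should this cost us? The forecaster reasoned that the acetamido nitrogen would push density onto C6. It expected the filled orbital of the alkene to feed the empty orbital of the azide. The forecaster thought the fluorophenyl group would lower that empty orbital slightly and help the barrier. It judged aryl azides to be sluggish dipoles all the same. The quaternary carbon forming at C9 should add a further cost.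

The forecaster reasoned that two pi bonds would give way to two sigma bonds. It expected a clearly downhill step. It thought a new nitrogen-nitrogen double bond and a saturated ring would add to the gain, but that premise was mistaken: N1-N2 is already double in the drawn azide, and the ring that keeps this bond is not saturated. The lost conjugation of the acetamido group with the alkene should trim that gain, and the two groups on C9 should trim it as well.

Now we turn to the calculation and fix our terms: unless something else is named, barriers are counted from the complex of the two partners and given in electronic energy, in the gas phase, at ωB97M-V/def2-TZVP//B3LYP-D3(BJ)/def2-SVP. For the saddle point of this step we have a barrier of 27.1 kcal/mol above the complex of the two partners, in electronic energy at ωB97M-V/def2-TZVP//B3LYP-D3(BJ)/def2-SVP in the gas phase.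

The blind forecast of 20.0 kcal/mol for the barrier in electronic energy above the complex of the two partners at ωB97M-V/def2-TZVP//B3LYP-D3(BJ)/def2-SVP in the gas phase proved 7.1 kcal/mol too low.

Next we hold the structures still and go through the levels. Level after level on the same structures (the saddle point and the minima on both sides, from B3LYP-D3(BJ)/def2-SVP), the barrier in electronic energy above the complex of the two partners in the gas phase reads 23.8 kcal/mol at B3LYP-D3(BJ)/def2-SVP, 25.5 kcal/mol at B3LYP-D3(BJ)/def2-TZVP, 24.8 kcal/mol at PBE0-D3(BJ)/def2-TZVP and 27.1 kcal/mol at ωB97M-V/def2-TZVP.

Two of those entries get a note beside them on the board. Set against B3LYP-D3(BJ)/def2-SVP, B3LYP-D3(BJ)/def2-TZVP//B3LYP-D3(BJ)/def2-SVP raises the barrier, counted from the complex of the two partners, by 1.7 kcal/mol; both barriers are in electronic energy in the gas phase. Set against B3LYP-D3(BJ)/def2-SVP, PBE0-D3(BJ)/def2-TZVP//B3LYP-D3(BJ)/def2-SVP moves the barrier, counted from the complex of the two partners, by 1.0 kcal/mol: the two values count as about the same; both barriers are in electronic energy in the gas phase.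

Where does the step lead? We walk on to the far end of the path, where the ring is closed.

The step has a -17.8 kcal/mol reaction energy between the minima at the two ends of the path, in electronic energy at B3LYP-D3(BJ)/def2-SVP in the gas phase. The same path has a -24.5 kcal/mol reaction energy between the minima at the two ends of the path, in electronic energy at ωB97M-V/def2-TZVP//B3LYP-D3(BJ)/def2-SVP in the gas phase.

The blind forecast of -24.0 kcal/mol for the reaction energy in electronic energy between the minima at the two ends of the path at ωB97M-V/def2-TZVP//B3LYP-D3(BJ)/def2-SVP in the gas phase proved 0.5 kcal/mol too high, which counts as a hit.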